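`C/[N:8]=[N+:1](\C)[N-:4]C(=O)CC#N.CS[C:2]#[CH:7]>>CS[C:2]1=[CH:7][N:8](C)[N:1](C)[N:4]1C(=O)CC#N`

`C/[N:8]=[N+:1](\C)[N-:4]C(=O)CC#N.C[C:2]#[CH:7]>>C[N:8]1[N:1](C)[N:4](C(=O)CC#N)[C:2](C)=[CH:7]1`

As drawn, from left to right, either reaction is a 1,3-dipolar cycloaddition of an azimine to an alkyne.

The azimine is the same molecule in the methylthio member and in the methyl member. Its three nitrogens form a chain. N8 carries a methyl group and is doubly bonded to N1; N1 carries a second methyl group and the formal positive charge; N4 carries the formal negative charge and a cyanoacetyl group. The partner in each reaction is a terminal alkyne, with a hydrogen on C7 and a triple bond between C7 and C2. In both reactions N8-C7 forms and N4-C2 forms, and no bond breaks as drawn. N8-N1 drops to a single bond, and C7-C2 drops to a double bond. The formal charges on N1 and N4 are gone in the products. The one group that is changed stands directly on C2, an atom that takes on a new bond. In the methylthio member a sulfur atom links C2 to a methyl group; in the methyl member a methyl group is attached to C2 by its carbon. Each product is a five-membered ring of three adjacent nitrogens and two doubly bonded carbons. Its N8 and N1 bear methyl groups, its N4 bears the cyanoacetyl group, and its C7 keeps the hydrogen.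

No lower barrier is named where the two lie within 1.0 kcal/mol; electronic energy and the level B3LYP-D3(BJ)/def2-SVP hold for every barrier here; both members' barriers are counted from the separated molecules; the energies in both media rest on the geometries optimised in the gas phase.

The methylthio member's barrier stands at 3.7 kcal/mol and the methyl member's at 5.8 kcal/mol in the gas phase; the methylthio member's is the lower by 2.1 kcal/mol.

In a conductor-like polarizable continuum model of toluene the barrier is 7.0 kcal/mol for the methylthio member and 8.1 kcal/mol for the methyl member: the methylthio member has the lower one, by 1.1 kcal/mol.

From the gas phase to the conductor-like model of toluene the methylthio member's barrier moves by +3.3 kcal/mol and the methyl member's by +2.3 kcal/mol: the gap (the methyl member's barrier less the methylthio member's) goes from +2.1 kcal/mol to +1.1 kcal/mol and so moves by 1.0 kcal/mol.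

Among 532 counted pairs that 359 reactions of the class form, by size, the median move is 2.0 kcal/mol for a barrier and 0.6 kcal/mol for a gap, and eight gaps of ten move by 1.2 kcal/mol or less; counted over the 355 pairs whose gap is called in the gas phase: the same order in the conductor-like model of toluene in 325, the other order in 2, too close to call in 28; the count holds this pair too.

Where a further pair of the class comes in, carry the gap over from the gas phase to the conductor-like model of toluene unchanged and allow 1.2 kcal/mol, which covers eight cases of ten; a single barrier is another matter: its median move, 2.0 kcal/mol, is at least twice the gap's, 0.6 kcal/mol; these numbers are on the change of medium alone, not on how true the continuum model is.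

With 1.0 kcal/mol, the move of this pair's gap lies within the 1.2 kcal/mol that eight of ten keep; the pair's order holds: the methylthio member has the lower barrier in the gas phase and in the conductor-like model of toluene.

How often such an estimate holds was counted on some computed cases of the class; for further cases it may hold less often.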